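The ring of atoms in which the bonds change can be traced in the reaction as drawn: `CC(=O)O/[CH:5]=[CH:9]/[CH2:3][O:4][CH:7]=[CH2:6]>>CC(=O)O[C@H:5]([CH2:6][CH:7]=[O:4])[CH:9]=[CH2:3]`. I read the starting material from the acetate end. The acetate oxygen is bonded to C5, and C5 has a double bond to C9. C9 is joined to the methylene carbon C3, C3 to the ether oxygen O4, and O4 to C7. C7 has a double bond to the terminal methylene carbon C6. That gives an allyl vinyl ether with two carbon-carbon double bonds, C9-C5 and C6-C7, with C3 and O4 between them. The two ends of this stretch are C5 and C6, and they are the atoms that have to meet. At the saddle point the six reacting atoms form a ring, and the shape of that ring is a boat.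

Now the bookkeeping. One bond forms, C6-C5, and one bond breaks, O4-C3. C7-O4 rises to a double bond, which makes C7 an aldehyde carbon. C3-C9 rises to a double bond, which leaves C3 as the methylene end of a vinyl group. C6-C7 drops to a single bond, and so does C9-C5. Only one molecule takes part, and neither side carries a formal charge. The product is `[CH2:3]=[CH:9][C@@H:5]([CH2:6][CH:7]=[O:4])OC(C)=O`, an isomer of the starting material. In it C5 has become a stereocentre bearing the acetate oxygen, a hydrogen, the vinyl group and the methylene carbon C6, which leads on to the aldehyde.

How high is the pass through that ring?

No structure was relaxed in a solvent: each number there rests on single points at the gas-phase geometries and is set against the gas phase; energies are electronic, at B3LYP-D3(BJ)/def2-SVP, the barrier counted from the minimum at the reactant end of the path; 0.5 kcal/mol or less counts as about the same. For this rearrangement the calculation gives a barrier of 29.8 kcal/mol in the gas phase. Besides hydrogen, C5 alone of the six atoms carries a group, the acetate. The conductor-like model lowers the barrier by 1.5 kcal/mol in acetonitrile and lowers it by 0.8 kcal/mol in toluene. SMD lowers the barrier by 1.5 kcal/mol in acetonitrile and lowers it by 1.0 kcal/mol in toluene. The conductor-like model and SMD lie within 0.5 kcal/mol of each other in the barrier, for each solvent. Charges are IAO charges. The labelled atoms are C5, C6, C7, O4, C3 and C9, the six atoms of the chain as drawn, and at them C6-C5 forms, O4-C3 breaks, C7-O4 and C3-C9 rise to double bonds, and C6-C7 and C9-C5 drop to single bonds. Signs aside, the labelled atoms bear 0.32 e more charge at the transition state than at the reactant end of the path. Of every 100 steps computed alike whose labelled atoms bear over 0.10 e more charge, signs aside, at the transition state, acetonitrile in the conductor-like model lowers the barrier in 64, leaves it about the same in 20 and raises it in 16: this step is one of the 64 with the lower barrier; in SMD acetonitrile lowers this step's barrier.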